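How far does the barrier of this step differ from level to level when the geometries stay the same?

Let us start with the drawing, because every number here belongs to this one step: `c1ccc(O/[CH:7]=[CH:1]/[CH2:8][S:5][C:3]#[N:4])cc1>>c1ccc(O[C@H:7]([N:4]=[C:3]=[S:5])[CH:1]=[CH2:8])cc1`. On the left, C7 carries the phenoxy group and is double-bonded to C1. C1 is joined to the methylene carbon C8, and C8 holds the sulfur S5, which in turn carries the cyano group made of C3 and N4. On the right, C7 still carries the phenoxy group, but it is now bonded to N4 as well, and C1 and C8 make up a vinyl group. Reading across, N4-C7 forms and S5-C8 breaks. C1-C7 drops to a single bond, C8-C1 rises to a double bond, C3-N4 drops from a triple to a double bond, and C3-S5 rises to a double bond.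

The step drawn here, read from left to right, is a [3,3]-sigmatropic rearrangement of an allylic cyanate or thiocyanate to an isocyanate or isothiocyanate.

At the saddle point, the reacting atoms N4, C3, S5, C8, C1 and C7 form a ring of six atoms. So two questions are open. How high does this saddle point stand above the reactant, and what energy separates reactant from product? And what becomes of those two numbers at other levels?

The saddle point and the minima on both sides were optimised at B3LYP-D3(BJ)/def2-SVP, and each other level here is a single point on those geometries. For all that follows, read every energy as electronic energy at B3LYP-D3(BJ)/def2-SVP in the gas phase unless the sentence names something else, and every barrier as measured from the reactant at its lowest located minimum. The geometry's own level gives a barrier of 13.7 kcal/mol in electronic energy above the reactant at its lowest located minimum at B3LYP-D3(BJ)/def2-SVP in the gas phase. For the whole step, the calculation has a -7.0 kcal/mol reaction energy in electronic energy between the reactant and the product, each at its lowest located minimum at B3LYP-D3(BJ)/def2-SVP in the gas phase.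

Now take the dispersion term away and keep the basis set: the saddle point stands at a barrier of 14.9 kcal/mol in electronic energy above the reactant at its lowest located minimum at B3LYP/def2-SVP//B3LYP-D3(BJ)/def2-SVP in the gas phase. At B3LYP-D3(BJ)/def2-SVP, in electronic energy, the D3(BJ) dispersion term lowers the barrier, counted from the reactant at its lowest located minimum, by 1.2 kcal/mol. The two ends of the step are separated by a -8.1 kcal/mol reaction energy in electronic energy between the reactant and the product, each at its lowest located minimum at B3LYP/def2-SVP//B3LYP-D3(BJ)/def2-SVP in the gas phase.

Next, the basis set changes, with the dispersion term still left out: this single point yields a barrier of 14.2 kcal/mol in electronic energy above the reactant at its lowest located minimum at B3LYP/6-31G(d)//B3LYP-D3(BJ)/def2-SVP in the gas phase, and the step comes with a -6.0 kcal/mol reaction energy in electronic energy between the reactant and the product, each at its lowest located minimum at B3LYP/6-31G(d)//B3LYP-D3(BJ)/def2-SVP in the gas phase. Set beside the geometry's own level, going from B3LYP-D3(BJ)/def2-SVP to B3LYP/6-31G(d)//B3LYP-D3(BJ)/def2-SVP, in electronic energy in the gas phase, moves the barrier, counted from the reactant at its lowest located minimum, by 0.5 kcal/mol, which counts as about the same.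

Finally, with both functional and basis set changed, the same saddle point comes out with a barrier of 20.2 kcal/mol in electronic energy above the reactant at its lowest located minimum at ωB97X-D/6-311+G(d,p)//B3LYP-D3(BJ)/def2-SVP in the gas phase. Reactant and product are separated by a -4.2 kcal/mol reaction energy in electronic energy between the reactant and the product, each at its lowest located minimum at ωB97X-D/6-311+G(d,p)//B3LYP-D3(BJ)/def2-SVP in the gas phase. Set beside the geometry's own level once more, going from B3LYP-D3(BJ)/def2-SVP to ωB97X-D/6-311+G(d,p)//B3LYP-D3(BJ)/def2-SVP, in electronic energy in the gas phase, raises the barrier, counted from the reactant at its lowest located minimum, by 6.5 kcal/mol.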